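Two bonds have to break in `CC[C:7]1=[C:6](C(C)(C)C)[O:5][C:1](=[O:9])[C:4]1=[O:2]>>CC[C:7]([C:6](C(C)(C)C)=[O:5])=[C:4]=[O:2].[C-:1]#[O+:9]`: O5-C1 and C1-C4. The step drawn here, read from left to right, is a loss of carbon monoxide from a furan-2,3-dione to an alpha-oxoketene.

The reactant `CC[C:7]1=[C:6](C(C)(C)C)[O:5][C:1](=[O:9])[C:4]1=[O:2]` is a five-membered ring of four carbon atoms and one oxygen atom. C1 carries O9 as a carbonyl oxygen and is held in the ring by O5 and C4, the two atoms it parts from. C4 carries O2 as a ketone oxygen. C7 and C6 share the ring's carbon-carbon double bond; C7 bears an ethyl group and C6 a tert-butyl group. The product side has two molecules. `[C-:1]#[O+:9]` is carbon monoxide, made up of C1 and O9. `CC[C:7](=[C:4]=[O:2])[C:6](=[O:5])C(C)(C)C` is an open chain that holds the remaining ring atoms: C6 is now a ketone carbon, with O5 as its oxygen, and C4 is the central carbon of the ketene. No bond forms between atoms that stand unbonded in the reactant. O5-C6 rises to a double bond, C4-C7 rises to a double bond, and C7-C6 drops to a single bond. C1-O9, drawn double in the reactant, is drawn triple in carbon monoxide, with a formal negative charge on C1 and a formal positive charge on O9.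

Each reaction energy is the difference between the separate, relaxed molecules of the two sides: what the product side has, less what the reactant side has; everything here is at B3LYP-D3(BJ)/def2-SVP in the gas phase, the geometries and harmonic frequencies too; throughout this class one molecule becomes two. This step's reaction energy: 21.8 kcal/mol in electronic energy, 17.5 kcal/mol with zero-point energy; the correction is -4.3 kcal/mol. Every vibration keeps some energy even at absolute zero, its zero-point energy; two molecules made from one have fewer vibrations together than the one had. Over 8,144 computed steps of every class in which one molecule becomes two (up to 24 non-hydrogen atoms), the median of the corrections is -3.8 kcal/mol and four in five fall between -5.0 kcal/mol and -2.4 kcal/mol; without a class to go by, the estimate is the electronic reaction energy less 3.8 kcal/mol, give or take 1.4 kcal/mol. Within the class, over 350 counted steps, the correction has its median at -4.3 kcal/mol; -4.5 kcal/mol to -3.9 kcal/mol holds four of five; the step told here stands inside that range. On a further step of the class the estimate of the reaction energy with zero-point energy is its electronic reaction energy less 4.3 kcal/mol, give or take 0.4 kcal/mol, that range's farthest reach from its median; it is the correction's spread that the margin measures: how accurate the reaction energy is at this level is another matter. On this step the coarser rule gives 18.0 kcal/mol against 17.5 kcal/mol computed: 0.5 kcal/mol apart, inside the coarser rule's margin of 1.4 kcal/mol. With the class's median, 21.8 kcal/mol less 4.3 kcal/mol, the estimate for this step, 17.5 kcal/mol, meets the computed value to the tenth; the nearer estimate is the class's.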